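Question: what does the step `COC(=O)[CH:9]=[N+:1]=[N-:8].CN(C)C(=O)[C:3]#[N:5]>>COC(=O)[C@@H:9]1[N:1]=[N:8][N:5]=[C:3]1C(=O)N(C)C` do to its atoms, and what barrier does it carry?

The ring of atoms in which the bonds change has five members at the saddle point, running C9, N1, N8, N5, C3 and back to C9.

The step drawn here, read from left to right, is a 1,3-dipolar cycloaddition of a diazo compound to a nitrile.

The diazo compound is methyl diazoacetate. Its C9 bears one hydrogen and the methyl ester group, attached through the ester's carbonyl carbon, and a double bond joins C9 to N1. N1 carries the formal positive charge, and the terminal N8 carries the formal negative charge. The nitrile is a cyano group whose carbon, C3, bears the dimethylamide group, attached through that group's carbonyl carbon; C3 and the terminal N5 share a triple bond. Two bonds form: C9-C3 joins the two carbons, and N8-N5 joins the two nitrogen ends. C9-N1 drops to a single bond, and C3-N5 drops to a double bond. The product is a neutral five-membered ring of two carbons and three nitrogens, and both formal charges are gone. In it C9 is a stereocentre, drawn with one configuration, and keeps its hydrogen and ester group beside the new bond to C3, while C3 carries the dimethylamide group.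

Measured from the separated molecules, the two barriers share one level, B3LYP-D3(BJ)/def2-SVP, which also gave geometries and harmonic frequencies; each gas counts as ideal, 1 atm, 298.15 K; in this class two molecules meet at the saddle point.

To reach a free energy of activation the electronic barrier is corrected for zero-point energy, for thermal enthalpy and, through minus the temperature times its change, for entropy.

This step's barrier: 16.3 kcal/mol in electronic energy, 28.8 kcal/mol in free energy; the correction is +12.5 kcal/mol.

At the saddle point the two partners travel and tumble as one body; the free motion that is lost shows in the entropy term, +12.0 kcal/mol by itself.

Among 55 steps of this class the correction runs from +12.5 kcal/mol to +14.7 kcal/mol in four cases of five, with +14.0 kcal/mol as its median; the step told here lies at the lower end of that range.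

A margin of 1.5 kcal/mol around the electronic barrier plus 14.0 kcal/mol took in at least four in five of these steps: keep it for a further step.

16.3 kcal/mol plus 14.0 kcal/mol makes 30.3 kcal/mol; computed: 28.8 kcal/mol; the gap, 1.5 kcal/mol, lies inside the margin.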